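Look first at what sits on the reacting atoms in `Fc1cc(F)cc([C@:1]23O[C@H:9]([CH:8]=[CH:5]2)[C:3](C(F)(F)F)=[C:6]3C(F)(F)F)c1`. C1 carries the difluorophenyl group and is bonded to the bridging oxygen. C9, at the other end of that oxygen bridge, carries a hydrogen. C5 and C8 each carry one hydrogen and share the double bond of one carbon bridge. C3 and C6 each carry a trifluoromethyl group and share the double bond of the other. Which bonds have to go? Read the step as drawn: `Fc1cc(F)cc([C@:1]23O[C@H:9]([CH:8]=[CH:5]2)[C:3](C(F)(F)F)=[C:6]3C(F)(F)F)c1>>Fc1cc(F)cc(-[c:1]2o[cH:9][c:3](C(F)(F)F)[c:6]2C(F)(F)F)c1.[CH:5]#[CH:8]`.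

As drawn, from left to right, this step is a retro-Diels-Alder loss of an alkyne from a 7-oxanorbornadiene to a furan.

Now follow the atoms across the arrow. C1-C5 breaks and C9-C8 breaks, and C5 and C8 leave as `[CH:5]#[CH:8]`. C8-C5, drawn double on the left, is drawn triple on the right. C1, C6, C3, C9 and the oxygen remain as a five-membered ring: C1-C6 and C3-C9 gain double-bond character, and C6-C3 drops to a single bond.

That leaves you with two questions. How high is the saddle point for this change? And what becomes of that number when you change the level of theory? The saddle point and the minima on both sides were optimised at B3LYP-D3(BJ)/def2-SVP in the gas phase, and each other level you meet here is a single point on those geometries. Barriers are counted from the reactant at its lowest located minimum; unless something else is named they are given in electronic energy, in the gas phase, at B3LYP-D3(BJ)/def2-SVP.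

Begin with the shifts. Going from B3LYP-D3(BJ)/def2-SVP to ωB97X-D/6-311+G(d,p)//B3LYP-D3(BJ)/def2-SVP, in electronic energy in the gas phase, raises the barrier, counted from the reactant at its lowest located minimum, by 7.0 kcal/mol. For the second single-point level, going from B3LYP-D3(BJ)/def2-SVP to ωB97X-D/def2-TZVP//B3LYP-D3(BJ)/def2-SVP, in electronic energy in the gas phase, raises the barrier, counted from the reactant at its lowest located minimum, by 6.4 kcal/mol.

And the barriers themselves? The barrier in electronic energy above the reactant at its lowest located minimum in the gas phase, always with the saddle point and the minima on both sides as optimised at B3LYP-D3(BJ)/def2-SVP, comes to 34.2 kcal/mol at B3LYP-D3(BJ)/def2-SVP, 41.2 kcal/mol at ωB97X-D/6-311+G(d,p) and 40.6 kcal/mol at ωB97X-D/def2-TZVP.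

Now turn to the two ends of the step. You start with a reaction energy in electronic energy between the separate, relaxed molecules of the two sides at B3LYP-D3(BJ)/def2-SVP in the gas phase that comes to 12.5 kcal/mol. Next comes a reaction energy in electronic energy between the separate, relaxed molecules of the two sides at ωB97X-D/6-311+G(d,p)//B3LYP-D3(BJ)/def2-SVP in the gas phase that comes to 15.4 kcal/mol. The last entry is a reaction energy in electronic energy between the separate, relaxed molecules of the two sides at ωB97X-D/def2-TZVP//B3LYP-D3(BJ)/def2-SVP in the gas phase that comes to 13.4 kcal/mol.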